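Five atoms make the ring in which the bonds change. I write the step down: `COC(=O)[C:5]#[N+:8][N-:3]C.C[C@H](CC#N)[CH:1]=[O:4]>>COC(=O)[C:5]1=[N:8][N:3](C)[C@@H:1]([C@H](C)CC#N)[O:4]1`. The ring runs C5, N8, N3, C1, O4 and closes back on C5. As drawn, from left to right, this step is a 1,3-dipolar cycloaddition of a nitrile imine to a carbonyl group.

I read the left side. C5 carries the ester group and is drawn triply bound to N8. N8 bears a positive charge. N3 bears a negative charge and carries a methyl group. In the partner, C1 is the carbonyl carbon, double-bonded to O4, and its side chain ends in a cyano group.

Now the right side. C5-O4 forms. N3-C1 forms. O4-C1 drops to a single bond. C5-N8 is drawn double. Both formal charges are gone from the drawing.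

I want the height of the saddle point between these two ends. Which height, though? What kind of energy do I quote? From which zero do I count? I fix the convention now: here the level is ωB97M-V/def2-TZVP//B3LYP-D3(BJ)/def2-SVP in the gas phase, energies are told in electronic energy and a barrier is measured from the separated molecules, save where something else is named. The saddle point has a barrier of 5.7 kcal/mol above the separated molecules, in electronic energy at ωB97M-V/def2-TZVP//B3LYP-D3(BJ)/def2-SVP in the gas phase.

That is the bare electronic energy, and I take the other kinds in turn. Zero-point energy comes in, and I read a barrier of 7.0 kcal/mol above the separated molecules, in electronic energy with zero-point energy at ωB97M-V/def2-TZVP//B3LYP-D3(BJ)/def2-SVP in the gas phase. Enthalpy is next, with a barrier of 6.5 kcal/mol above the separated molecules, in enthalpy at ωB97M-V/def2-TZVP//B3LYP-D3(BJ)/def2-SVP in the gas phase.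

The free energy of activation is the free energy of the saddle point minus that of the starting species, the quantity that enters the exponential of rate theory. The harmonic treatment yields a barrier of 20.6 kcal/mol above the separated molecules, in free energy (harmonic, 1 atm) at ωB97M-V/def2-TZVP//B3LYP-D3(BJ)/def2-SVP in the gas phase. Low modes after Grimme give a barrier of 21.3 kcal/mol above the separated molecules, in free energy (low modes after Grimme, 1 atm) at ωB97M-V/def2-TZVP//B3LYP-D3(BJ)/def2-SVP in the gas phase. At the other standard state, the harmonic treatment has a barrier of 18.7 kcal/mol above the separated molecules, in free energy (harmonic, 1 M) at ωB97M-V/def2-TZVP//B3LYP-D3(BJ)/def2-SVP in the gas phase. The low modes after Grimme, at that same standard state, have a barrier of 19.4 kcal/mol above the separated molecules, in free energy (low modes after Grimme, 1 M) at ωB97M-V/def2-TZVP//B3LYP-D3(BJ)/def2-SVP in the gas phase.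

The zero is still open. The two partners can stand apart, or they can sit in the complex that they form at the reactant end of the path. What do I get from that complex? The calculation has a barrier of 10.9 kcal/mol above the complex of the two partners, in electronic energy at ωB97M-V/def2-TZVP//B3LYP-D3(BJ)/def2-SVP in the gas phase. The harmonic free energy comes to a barrier of 13.7 kcal/mol above the complex of the two partners, in free energy (harmonic, 1 M) at ωB97M-V/def2-TZVP//B3LYP-D3(BJ)/def2-SVP in the gas phase. Low modes after Grimme bring a barrier of 12.8 kcal/mol above the complex of the two partners, in free energy (low modes after Grimme, 1 M) at ωB97M-V/def2-TZVP//B3LYP-D3(BJ)/def2-SVP in the gas phase.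

Where does the step lead? The path has a -51.6 kcal/mol reaction energy between the minima at the two ends of the path, in electronic energy at ωB97M-V/def2-TZVP//B3LYP-D3(BJ)/def2-SVP in the gas phase. The step shows a -44.6 kcal/mol reaction energy between the minima at the two ends of the path, in electronic energy at B3LYP-D3(BJ)/def2-SVP in the gas phase.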